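`C[C:11]1=[CH:8][CH2:10][CH:5]=[C:7](Oc2ccccc2)[CH2:1]1`

Bonds to make and break: H10-H1 forms, H10-C10 breaks and C1-H1 breaks, in this step as drawn: `C[C:11]1=[CH:8][CH2:10][CH:5]=[C:7](Oc2ccccc2)[CH2:1]1>>C[c:11]1[cH:8][cH:10][cH:5][c:7](Oc2ccccc2)[cH:1]1.[H][H]`. The step drawn here, read from left to right, is a loss of dihydrogen from a cyclohexa-1,4-diene to an arene. The left side is one molecule, a six-membered carbon ring with a methyl group on C11 and a phenoxy group on C7, attached through its oxygen. The right side holds two molecules: dihydrogen, made of H10 and H1, and a diaryl ether, in which a methyl-bearing arene ring is linked through oxygen to a phenyl ring. C10 and C1 are the methylene carbons of the diene, opposite each other in the ring; H10 is one of the pair of hydrogens on C10, and H1 is one of the pair on C1. The ring neighbours of C10 are C8 and C5, each carrying one hydrogen. The ring neighbours of C1 are C11, with the methyl group, and C7, with the phenoxy group. C8-C11 and C7-C5 are drawn double in the diene, while C10-C8, C10-C5, C11-C1 and C1-C7 are drawn single; on the product side, each of these is a bond of the arene ring. The energies are electronic, in the gas phase; one set of geometries, optimised at B3LYP-D3(BJ)/def2-SVP, serves both levels; each reaction energy is taken between the separate, relaxed molecules of the two sides. This step's reaction energy is 1.0 kcal/mol at B3LYP-D3(BJ)/def2-SVP and 4.1 kcal/mol at ωB97M-V/def2-TZVP: the reaction energy shifts by +3.1 kcal/mol. For this class (117 counted steps), the median shift is +2.7 kcal/mol, with eight of ten between +2.3 kcal/mol and +3.5 kcal/mol; this step is among those counted and lies inside that span. On a further step of the class, the class's rule gives that step's reaction energy at ωB97M-V/def2-TZVP as the one at B3LYP-D3(BJ)/def2-SVP plus 2.7 kcal/mol, usually to within 0.8 kcal/mol (how far that span reaches from its median); the margin tells how well the one level can stand in for the other in this class, not how accurate either is. This step by the rule: 1.0 kcal/mol plus 2.7 kcal/mol comes to 3.7 kcal/mol, where ωB97M-V/def2-TZVP gives 4.1 kcal/mol; the two values lie 0.4 kcal/mol apart, inside the margin.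

How often such an estimate holds was counted on some computed cases of the class; for further cases it may hold less often.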